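Let me look at what is drawn. In `CC(=O)OC[CH:1]=[C:11](C)C`, C11 carries two methyl groups, and C1 carries one hydrogen and an acetoxymethyl arm. In `[cH:9]1[cH:6][n:2][n:10][cH:4][n:3]1`, C4 sits between N3 and N10, and C6 sits between C9 and N2. The ring holds three carbons and three nitrogens. N2 and N10 are neighbours.

I write the step out in full: `[cH:9]1[cH:6][n:2][n:10][cH:4][n:3]1.CC(=O)OC[CH:1]=[C:11](C)C>>CC(=O)OC[C@H:1]1[C@@H:6]2[CH:9]=[N:3][C@@H:4]([N:10]=[N:2]2)[C:11]1(C)C`.

As drawn, from left to right, this step is a Diels-Alder reaction of an azine with an alkene.

I commit to the bookkeeping. Two bonds form: C6-C1 and C4-C11. C1-C11 drops to a single bond. C6-N2, N10-C4, C9-C6 and C4-N3 drop to single bonds. N2-N10 and C9-N3 rise to double bonds. C9 gains no new partner.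

Now the forecaster's turn. The forecaster reasoned that disrupting the ring would carry much of the cost. It reasoned that the alkyl groups on the alkene would give only modest help. The forecaster thought both points would push the barrier up. The forecaster reasoned that C1 would be the nucleophilic end of the alkene. It expected C6-C1 to run ahead of C4-C11 because the two methyl groups on C11 should hinder its approach to C4. The forecaster concluded that the path should run in one stage with a single transition state. The forecaster judged that the transition state should be central because the alkene would have to pyramidalize before the new bonds commit.

I go to the path now. Unless something else is named, an energy here is an electronic energy at B3LYP-D3(BJ)/def2-SVP in the gas phase, and a barrier is counted from the complex of the two partners. By bond order is meant the Wiberg bond order in the IAO basis.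

I watch C6-C1 and C4-C11: at 4% of the stretch of the path in which the bonds change the electronic energy at B3LYP-D3(BJ)/def2-SVP in the gas phase is 13.8 kcal/mol above the complex of the two partners, with C6-C1 at 2.63 Å (bond order 0.06), C4-C11 at 2.66 Å (0.05).

Where does the transition state lie? The transition state comes at 54% of the stretch of the path in which the bonds change. The blind forecast that the transition state would be central holds: the two forming bonds have made 43% of their change in bond order at the transition state, on average: by that measure (under 40% early, over 60% late) it is central; where it lies on the way, in per cent of the stretch, is another measure.

How many stages does the path have? The blind forecast that the path would run in one stage holds: the path runs in one stage.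

Do C6-C1 and C4-C11 change together or one after the other? C6-C1 and C4-C11 are about equally far along at the transition state. C6-C1 is half changed at 58% of the stretch of the path in which the bonds change. C4-C11 is half changed at 61% of that stretch. The sequence: the blind forecast that C6-C1 would change before C4-C11 along the path stays open: the calculation does not settle it.

How high is the top? The calculation shows a barrier of 27.7 kcal/mol in electronic energy above the complex of the two partners at ωB97M-V/def2-TZVP//B3LYP-D3(BJ)/def2-SVP in the gas phase. Beside it stands a barrier of 26.9 kcal/mol in electronic energy above the complex of the two partners at B3LYP-D3(BJ)/def2-SVP in the gas phase. The blind forecast of 29.0 kcal/mol for the barrier in electronic energy above the complex of the two partners at B3LYP-D3(BJ)/def2-SVP in the gas phase came out 2.1 kcal/mol too high.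

I check C6-C1 and C4-C11 once more: at 75% of the stretch of the path in which the bonds change the electronic energy at B3LYP-D3(BJ)/def2-SVP in the gas phase is 20.3 kcal/mol above the complex of the two partners, with C6-C1 at 1.89 Å (bond order 0.70), C4-C11 at 1.96 Å (0.63).

The point at 75% of that stretch is not the path's end: its energy stands 22.9 kcal/mol above the minimum at the product end of the path. The step has a reaction energy in electronic energy between the minima at the two ends of the path at B3LYP-D3(BJ)/def2-SVP in the gas phase that comes to -2.6 kcal/mol. For steps of this kind the more reliable ωB97M-V/def2-TZVP puts the reaction energy about 6 kcal/mol lower than B3LYP-D3(BJ)/def2-SVP does, which would make it about -9 kcal/mol for this step.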